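In `CN1[CH2:1][CH:2]=[C:9](c2cccc(C(F)(F)F)c2)[CH2:5]1>>Cn1[cH:1][cH:2][c:9](-c2cccc(C(F)(F)F)c2)[cH:5]1.[H][H]`, H1-H5 has to be made, while H1-C1 and C5-H5 have to be broken. The step drawn here, read from left to right, is a loss of dihydrogen from a five-membered ring (a 1,4-elimination across the ring). The reactant `CN1[CH2:1][CH:2]=[C:9](c2cccc(C(F)(F)F)c2)[CH2:5]1` has a ring of one nitrogen and four carbons, and a methyl group stands on that nitrogen. From the nitrogen, the ring runs through C1, C2, C9 and C5 and back to the nitrogen. C1 and C5 are the two methylene carbons, each bonded directly to the nitrogen. The two hydrogens that leave sit on these carbons, H1 on C1 and H5 on C5, and each of the two carbons carries one further hydrogen. The one double bond of the ring joins C2 and C9. C2 bears a single hydrogen. C9 bears the aryl group, a phenyl ring with a trifluoromethyl group meta to the point of attachment. The two ends of the elimination differ as drawn: the neighbour of C1 carries a hydrogen, and the neighbour of C5 carries the aryl group. Dihydrogen leaves, and the ring of `Cn1[cH:1][cH:2][c:9](-c2cccc(C(F)(F)F)c2)[cH:5]1` is a pyrrole ring. C1-C2 rises to a double bond, C9-C5 rises to a double bond, and C2-C9 drops to a single bond. C1 and C5 now bear one hydrogen each. Gas phase, electronic energies, barriers from the reactant at its lowest located minimum; the geometries come from B3LYP-D3(BJ)/def2-SVP. -0.9 kcal/mol: by so much this step's barrier moves from M06-2X/def2-TZVP, 48.8 kcal/mol, to ωB97M-V/def2-TZVP, 47.9 kcal/mol. The moves of 266 steps computed alike in its class have the median -1.1 kcal/mol; the middle eight tenths reach from -1.7 kcal/mol to -0.9 kcal/mol: this step lies at the upper edge of that span. For a next step of this class computed alike, add the class's median to its barrier at M06-2X/def2-TZVP and allow 0.6 kcal/mol either way for the barrier at ωB97M-V/def2-TZVP: eight of ten or more of the steps counted came within the allowance. Left as they are, this step's two barriers are 0.9 kcal/mol apart; the sum comes to 47.7 kcal/mol with the median, 0.2 kcal/mol away: within the allowance. This step is one of the 266 steps counted.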